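`CO[C:4]1=[N:8][C@H:6](c2cccc(C#N)c2)[CH2:7]1>>CO[C:4](/[N:8]=[CH:6]/c1cccc(C#N)c1)=[CH2:7]`

`CO[C:4]1=[N:8][C@H:6](C2OCCO2)[CH2:7]1>>CO[C:4](/[N:8]=[CH:6]/C1OCCO1)=[CH2:7]`

The two reactions drawn here belong to one class: read from left to right, each is a four-electron ring opening of a 1-azetine.

What stays the same in the 3-cyanophenyl member and the 1,3-dioxolan-2-yl member is the core: a four-membered ring of one nitrogen and three carbons, with a methoxy group on the carbon that is double-bonded to the nitrogen. Going round the ring, C4 carries the methoxy group and the double bond to N8, N8 is joined to C6, C6 to C7, and C7, a plain methylene, is joined back to C4. The reaction breaks C7-C6, and that opens the ring. In the same step C4-N8 drops to a single bond, while C7-C4 and N8-C6 each rise to a double bond. The one group that is changed stands on C6, an end of the bond that breaks. In the 3-cyanophenyl member it is a benzene ring joined to C6 through one ring carbon, with a cyano group in the meta position. In the 1,3-dioxolan-2-yl member it is a five-membered ring of two oxygens and three carbons, joined through the carbon between the two oxygens. Each product is an open chain: the methylene end C7 is double-bonded to C4, C4 keeps the methoxy group and is singly bonded to N8, and N8 is double-bonded to C6, which bears a hydrogen and the changed group.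

Electronic energy and the gas phase apply to every barrier here; either member's barrier starts from the reactant at its lowest located minimum; both levels use one set of geometries, optimised at B3LYP-D3(BJ)/def2-SVP; which barrier is the lower is said only for gaps over 1.0 kcal/mol.

The 3-cyanophenyl member comes to a barrier of 29.4 kcal/mol at B3LYP/def2-SVP, the 1,3-dioxolan-2-yl member to one of 37.3 kcal/mol; the gap is 7.9 kcal/mol, and the lower barrier is the 3-cyanophenyl member's.

At B3LYP-D3(BJ)/def2-SVP, the 3-cyanophenyl member has a barrier of 29.5 kcal/mol and the 1,3-dioxolan-2-yl member one of 38.1 kcal/mol: the two lie 8.6 kcal/mol apart, and the 3-cyanophenyl member has the lower barrier.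

The change from B3LYP/def2-SVP to B3LYP-D3(BJ)/def2-SVP moves the 3-cyanophenyl member's barrier by +0.1 kcal/mol and the 1,3-dioxolan-2-yl member's by +0.8 kcal/mol; taken as the 1,3-dioxolan-2-yl member's barrier less the 3-cyanophenyl member's, the gap is +7.9 kcal/mol at B3LYP/def2-SVP and +8.6 kcal/mol at B3LYP-D3(BJ)/def2-SVP, a move of 0.7 kcal/mol.

Taking the counted pairs of the class together, 399 pairs of 336 reactions, a single barrier moves by a median of 0.3 kcal/mol, the gap of a pair by a median of 0.2 kcal/mol, signs left aside; eight of ten gaps stay within 0.8 kcal/mol; of the 266 pairs whose gap is called at B3LYP/def2-SVP, the order at B3LYP-D3(BJ)/def2-SVP is the same in 254, the reverse in none and too close to call in 12; this pair is one of those counted.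

Where a further pair of the class comes in, the gap at B3LYP-D3(BJ)/def2-SVP is estimated as the gap at B3LYP/def2-SVP, plus or minus 0.8 kcal/mol in eight cases of ten; a single barrier moves further, though by less than twice as much: 0.3 kcal/mol in the median against 0.2 kcal/mol; what is counted is what the change of level does to a pair's gap, not the error of either level.

The gap of this pair moves by 0.7 kcal/mol, which lies within the 0.8 kcal/mol that covers eight cases of ten; the order of the two holds, with the 3-cyanophenyl member the lower at B3LYP/def2-SVP as at B3LYP-D3(BJ)/def2-SVP.

How often such an estimate holds was counted on some computed cases of the class; for further cases it may hold less often.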